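The bonds to be made in `C/[N+:4]([CH2-:3])=[CH:5]/[C:8](C)=O.C[C:9]#[C:1]CO>>C[N:4]1[CH2:3][C:9](C)=[C:1](CO)[C@H:5]1[C:8](C)=O` are C5-C1 and C3-C9, and the ones to be broken in part are C1-C9, triple in the alkyne and double in the product, and N4-C5, double in the ylide and single in the product. As drawn, from left to right, this step is a 1,3-dipolar cycloaddition of an azomethine ylide to an alkyne. The ylide `[CH2-:3]/[N+:4](C)=[CH:5]\[C:8](C)=O` is a chain of three atoms: C3, N4 and C5. C3 is a methylene end with a formal negative charge. N4 carries the formal positive charge and a methyl group, and a double bond joins it to C5. C5 bears one hydrogen and the acetyl group, whose carbonyl carbon is C8. In the alkyne `C[C:9]#[C:1]CO`, the triple bond joins C9, which bears a methyl group, to C1, which bears a hydroxymethyl group. New in the product `C[C:8](=O)[C@@H:5]1[C:1](CO)=[C:9](C)[CH2:3][N:4]1C` is a neutral five-membered ring of N4, C3, C9, C1 and C5. N4 is now a tertiary amine nitrogen, joined to C5 by a single bond, and C5 is a stereocentre bearing hydrogen and the acetyl group. Barriers from the separated molecules, in electronic energy, in the gas phase, on geometries optimised at B3LYP-D3(BJ)/def2-SVP. At B3LYP-D3(BJ)/def2-SVP this step's barrier is 3.5 kcal/mol, at ωB97M-V/def2-TZVP 6.9 kcal/mol: a move by +3.4 kcal/mol. In its class the 209 steps computed alike have a median move of +2.8 kcal/mol; eight of ten moves range from +1.9 kcal/mol to +3.7 kcal/mol: this step lies inside that span. What carries over to a next step computed alike is the barrier at B3LYP-D3(BJ)/def2-SVP plus the class's median, with an allowance of 0.9 kcal/mol, as an estimate of the barrier at ωB97M-V/def2-TZVP: for eight of ten or more of the counted steps the allowance was enough. With no median added, this step's two barriers, 3.5 kcal/mol and 6.9 kcal/mol, are 3.4 kcal/mol apart; the class's median added gives a sum of 6.3 kcal/mol, 0.6 kcal/mol away: within the allowance. This step is itself among the 209 steps counted.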